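Start with the bonds in `FC(F)[c:9]1nc[cH:7][n:2][n:8]1.COc1ccc([C:6]#[CH:1])cc1>>COc1ccc(-[c:6]2[cH:7]cn[c:9](C(F)F)[cH:1]2)cc1.[N:2]#[N:8]`: C9-C1 and C7-C6 form, while C9-N8 and N2-C7 break. What does that do to the atoms? Read the drawing with me. C9 carries the difluoromethyl group, and C7 carries a hydrogen. C6 carries the methoxyphenyl ring, and C1 is the terminal alkyne carbon with its hydrogen. N2 and N8 are bonded to each other, and each has one ring carbon as its other neighbour. Take away C9-N8 and N2-C7, and these two nitrogens are attached to nothing else, so they leave as `N#N`. Which atoms become neighbours? C9 is joined to C1 and C7 to C6, so the two alkyne carbons enter the ring between C9 and C7. The remaining ring nitrogen and ring carbon between C7 and C9 stay in the ring. The reactant `FC(F)c1nccnn1` has a six-membered ring with three nitrogens, and the product `COc1ccc(-c2ccnc(C(F)F)c2)cc1` has a six-membered ring with one nitrogen.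

As drawn, from left to right, this step is a Diels-Alder reaction of a triazine or pyridazine with an alkyne in which dinitrogen leaves in the same kinetic step. From the saddle point the path followed at this level leads down to the aromatic ring and dinitrogen and passes the bicyclic adduct's geometry without stopping at a minimum.

Now your questions. How high is the barrier of this step? How many numbers can you quote for one and the same saddle point? And where does the step lead?

Fix the convention: what follows is electronic energy at ωB97M-V/def2-TZVP on geometries from B3LYP-D3(BJ)/def2-SVP in the gas phase, with each barrier counted from the separated molecules, wherever nothing else is named. How high, then? The saddle point carries a 21.2 kcal/mol barrier at ωB97M-V/def2-TZVP//B3LYP-D3(BJ)/def2-SVP in the gas phase, in electronic energy, above the separated molecules. Keep your eye on one thing as we go up the ladder: the saddle point stays the same, and the kind of energy is what changes.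

What happens with zero-point energy in the count? You have a 21.5 kcal/mol barrier at ωB97M-V/def2-TZVP//B3LYP-D3(BJ)/def2-SVP in the gas phase, in electronic energy with zero-point energy, above the separated molecules. What comes next? Enthalpy comes next, and there you find a 21.2 kcal/mol barrier at ωB97M-V/def2-TZVP//B3LYP-D3(BJ)/def2-SVP in the gas phase, in enthalpy, above the separated molecules. One rung on stands free energy, where the calculation has a 34.7 kcal/mol barrier at ωB97M-V/def2-TZVP//B3LYP-D3(BJ)/def2-SVP in the gas phase, in free energy (harmonic, 1 atm), above the separated molecules. And the step from bare electronic energy to free energy, taken on its own? Going from electronic energy to free energy (harmonic, 1 atm) at B3LYP-D3(BJ)/def2-SVP in the gas phase raises the barrier, counted from the separated molecules, by 13.5 kcal/mol.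

What about the softest vibrations? The treatment of low modes after Grimme gives each vibration an entropy lying between that of a harmonic oscillator and that of a free rotor, the closer to the rotor the softer the vibration, while zero-point energy and enthalpy stay harmonic. With that treatment you read a 35.8 kcal/mol barrier at ωB97M-V/def2-TZVP//B3LYP-D3(BJ)/def2-SVP in the gas phase, in free energy (low modes after Grimme, 1 atm), above the separated molecules.

The last rung is the standard state. Keep the harmonic treatment and you have a 32.8 kcal/mol barrier at ωB97M-V/def2-TZVP//B3LYP-D3(BJ)/def2-SVP in the gas phase, in free energy (harmonic, 1 M), above the separated molecules. Keep the low modes after Grimme and you have a 33.9 kcal/mol barrier at ωB97M-V/def2-TZVP//B3LYP-D3(BJ)/def2-SVP in the gas phase, in free energy (low modes after Grimme, 1 M), above the separated molecules.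

Where does the step lead? The step has a reaction energy of -101.6 kcal/mol at ωB97M-V/def2-TZVP//B3LYP-D3(BJ)/def2-SVP in the gas phase, in electronic energy, between the minima at the two ends of the path. The calculation gives a reaction energy of -97.4 kcal/mol at B3LYP-D3(BJ)/def2-SVP in the gas phase, in electronic energy, between the minima at the two ends of the path.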